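Frontier orbital energies open the analysis of the step `CC(=O)[C:9]#[N+:5][S-:1].FC(F)(F)[N:8]=[CH2:3]>>CC(=O)[C:9]1=[N:5][S:1][N:8](C(F)(F)F)[CH2:3]1`, and they belong to two molecules: partner A is `CC(=O)[C:9]#[N+:5][S-:1]`, which bears S1, N5 and C9, and partner B is `[CH2:3]=[N:8]C(F)(F)F`, which bears C3 and N8. Partner A has the HOMO of partner A at -6.5 eV at B3LYP-D3(BJ)/def2-SVP and the LUMO of partner A at -2.7 eV at B3LYP-D3(BJ)/def2-SVP. Partner B has the HOMO of partner B at -8.4 eV at B3LYP-D3(BJ)/def2-SVP and the LUMO of partner B at -1.7 eV at B3LYP-D3(BJ)/def2-SVP. Which filled orbital lies closer to the empty orbital of the other partner? The gap from the HOMO of partner A to the LUMO of partner B at B3LYP-D3(BJ)/def2-SVP, 4.9 eV, is smaller than the gap from the HOMO of partner B to the LUMO of partner A at B3LYP-D3(BJ)/def2-SVP, 5.6 eV.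

The step drawn here, read from left to right, is a 1,3-dipolar cycloaddition of a nitrile sulfide to an imine. This way round is one of two ways in which these two partners could add; calculation alone does not settle which way such partners take in an experiment.

The drawn structures give the changes in bonding. Two bonds form, C9-C3 and S1-N8. The bond C9-N5 is triple in partner A and double in the product, and C3-N8 is double in partner B and single in the product. In partner A, N5 bears the formal positive charge and S1 the formal negative charge. An acetyl group stands on C9, a trifluoromethyl group stands on N8, and C3 is a methylene end. The product is a five-membered ring.

What lengths do the new bonds have at the saddle point? The optimised structure, with a single imaginary frequency of 343i cm-1, has C9-C3 at 2.06 Å and S1-N8 at 2.77 Å at the transition state. The path closes with C9-C3 at 1.52 Å at the product end of the path and S1-N8 at 1.77 Å. The bond orders are of Wiberg's kind, in the IAO basis and the charges are IAO charges, at B3LYP-D3(BJ)/def2-SVP. How far has each new bond come? C9-C3 stands at 36% of its change in bond order at the transition state, and S1-N8 stands at 23% of its change in bond order. The two bonds of the old framework stand in the same structure with a C9-N5 bond order of 2.04 and a C3-N8 bond order of 1.60. Where between the two ends does this structure lie? The two forming bonds have made 30% of their change in bond order on average, and the transition state is early. The path runs in one stage.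

Does charge move at the atoms that meet? The sulfur end starts with S1 with a charge of 0.01 e at the reactant end of the path and reaches S1 with a charge of 0.20 e at the transition state. Its nitrogen partner starts with N8 with a charge of -0.28 e at the reactant end of the path and reaches N8 with a charge of -0.33 e at the transition state.

The remaining questions concern energy, and what follows is electronic energy at ωB97M-V/def2-TZVP on geometries from B3LYP-D3(BJ)/def2-SVP in the gas phase, with each barrier counted from the complex of the two partners, wherever nothing else is named. What does it cost to bend each partner into shape? The electronic distortion energy of partner A at B3LYP-D3(BJ)/def2-SVP in the gas phase, 14.0 kcal/mol, is larger than that of partner B, 6.6 kcal/mol. Against this cost stands an electronic interaction energy of -17.5 kcal/mol between the two distorted partners at the transition state at B3LYP-D3(BJ)/def2-SVP in the gas phase. The 14.0 kcal/mol of electronic energy to distort partner A, the 6.6 kcal/mol of electronic energy to distort partner B and the electronic interaction energy of -17.5 kcal/mol between them add up to the barrier of 3.1 kcal/mol in electronic energy above the separated molecules at B3LYP-D3(BJ)/def2-SVP in the gas phase. How high is the climb for the step itself? The calculation gives a 12.9 kcal/mol barrier at ωB97M-V/def2-TZVP//B3LYP-D3(BJ)/def2-SVP in the gas phase, in electronic energy, above the complex of the two partners. Where does the step end? The two ends of the path are separated by a reaction energy of -42.0 kcal/mol at ωB97M-V/def2-TZVP//B3LYP-D3(BJ)/def2-SVP in the gas phase, in electronic energy, between the minima at the two ends of the path.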